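Start with the groups at the reacting atoms in `C[c:9]1oc(=O)[cH:3][cH:1][cH:5]1.CO[C:4]#[CH:8]>>CO[C:4]1=[CH:8][C@H:3]2C(=O)O[C@:9]1(C)[CH:5]=[CH:1]2`: C9 carries a methyl group and is bonded to the ring oxygen, C3 carries one hydrogen and is bonded to the lactone carbonyl carbon, C4 carries a methoxy group, and C8 carries one hydrogen. The step drawn here, read from left to right, is a Diels-Alder reaction of a 2-pyrone with an alkyne. The pyrone is a six-membered lactone ring with one methyl group on it. The alkyne is methoxyacetylene, with the methoxy group at one end of the triple bond and a hydrogen at the other. The product is a bridged bicycle with C3 and C9 as its bridgeheads. Three bridges run between those two atoms: C8 and C4, C1 and C5, and the lactone carbonyl carbon with the ring oxygen. Two new bonds appear on the product side, C3-C8 and C9-C4. C9 ends up with four neighbours: the methyl carbon, the ring oxygen, C5 and C4. No bond is lost outright. C8-C4 goes from a triple bond to a double bond. C3-C1 and C5-C9 each drop to a single bond, and C1-C5 rises to a double bond. Both levels are run on one set of geometries, from B3LYP-D3(BJ)/def2-SVP; electronic energies in the gas phase are used throughout; reaction energies are differences between the separate, relaxed molecules of the two sides. For this step the calculation gives a reaction energy of -42.6 kcal/mol at M06-2X/def2-TZVP and of -47.8 kcal/mol at ωB97M-V/def2-TZVP, a shift of -5.2 kcal/mol. Among the 389 steps counted for this class, the shift has its median at -4.9 kcal/mol; -5.9 kcal/mol to -4.3 kcal/mol holds eight of ten; this step is among those counted and lies inside that span. For a further step in this class, the class's rule gives that step's reaction energy at ωB97M-V/def2-TZVP as the one at M06-2X/def2-TZVP less 4.9 kcal/mol, allowing 1.0 kcal/mol (how far that span reaches from its median); such a margin covers the move from one level to the other and says nothing of the error left at the second. Worked on this step, -42.6 kcal/mol less 4.9 kcal/mol makes -47.5 kcal/mol, against -47.8 kcal/mol at ωB97M-V/def2-TZVP, a gap of 0.3 kcal/mol, inside the margin.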